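What happens along the path of `[SH-:9].C[CH:3](C)[N+:8](C)(C)C>>C[CH:3](C)[SH:9].C[N:8](C)C`, where does its transition state lie, and do its bonds change together or one after the other?

S9-C3 has to form and C3-N8 has to break. These are the only two bonds that change, and C3 is the atom they share. The sulfide partner `[SH-:9]` is a single sulfur atom, S9, bonded to one hydrogen and bearing the formal negative charge. In the cation `C[CH:3](C)[N+:8](C)(C)C`, C3 carries two methyl groups, one hydrogen and N8. N8 carries C3 and three methyl groups, four bonds in all, and bears the formal positive charge. On the other side of the arrow stand the thiol `C[CH:3](C)[SH:9]` and the amine `C[N:8](C)C`. In the thiol, C3 keeps its two methyl groups and its hydrogen, and S9 keeps its own hydrogen. In the amine, N8 keeps its three methyl groups. The three other neighbours of C3 are thus the same on both sides of the arrow. The two partners carry opposite formal charges, and the two products are neutral.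

As drawn, from left to right, this step is a bimolecular nucleophilic substitution at an onium salt by an anion.

To follow the path, two conventions are needed. Unless something else is named, barriers are counted from the complex of the two partners and given in electronic energy, in a conductor-like polarizable continuum model of acetonitrile, at B3LYP-D3(BJ)/ma-def2-SVP (with p functions on hydrogen); the geometries were optimised in that medium too. The bond orders are of Wiberg's kind, in the IAO basis and the charges are IAO charges.

Where on the path does the transition state lie? The transition state is reached at 48% of the stretch of the path in which the bonds change.

The bonds to read on the way are S9-C3 and C3-N8. The point at 49% of the stretch of the path in which the bonds change has an electronic energy at B3LYP-D3(BJ)/ma-def2-SVP (with p functions on hydrogen) in a conductor-like polarizable continuum model of acetonitrile of 29.3 kcal/mol above the complex of the two partners, with 2.63 Å for S9-C3 (bond order 0.39), 2.28 Å for C3-N8 (0.30).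

How high is the barrier? The climb comes out as a 29.3 kcal/mol barrier above the complex of the two partners, in electronic energy at B3LYP-D3(BJ)/ma-def2-SVP (with p functions on hydrogen) in a conductor-like polarizable continuum model of acetonitrile. Beside it stands a 34.6 kcal/mol barrier above the complex of the two partners, in electronic energy at ωB97M-V/def2-TZVP//B3LYP-D3(BJ)/ma-def2-SVP (with p functions on hydrogen) in a conductor-like polarizable continuum model of acetonitrile.

How far have the two bonds moved at the transition state? At the transition state the two forming and breaking bonds stand, on average, at 50% of their change in bond order; under 40% counts as early and over 60% as late, so it is central; the per cent of the stretch measures something else, the place on the way.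

Which of the two has come further there? C3-N8 is further along than S9-C3 at the transition state.

And do the bonds change together or one after the other? Along the path S9-C3 lags behind C3-N8. C3-N8 reaches half of its change at 38% of the stretch of the path in which the bonds change, and S9-C3 reaches half of its change at 57% of that stretch. Along the path the bonds change in one stage.

Then S9-C3 and C3-N8 are read once more. The point at 95% of the stretch of the path in which the bonds change has an electronic energy at B3LYP-D3(BJ)/ma-def2-SVP (with p functions on hydrogen) in a conductor-like polarizable continuum model of acetonitrile of 12.6 kcal/mol above the complex of the two partners, with 2.12 Å for S9-C3 (bond order 0.87), 2.75 Å for C3-N8 (0.03).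

The path goes on beyond the point at 95% of that stretch: the energy there is still 11.7 kcal/mol above the minimum at the product end of the path. The calculation gives a reaction energy of 0.9 kcal/mol between the minima at the two ends of the path, in electronic energy at B3LYP-D3(BJ)/ma-def2-SVP (with p functions on hydrogen) in a conductor-like polarizable continuum model of acetonitrile. On the same geometries ωB97M-V/def2-TZVP gives this step a reaction energy of -2.5 kcal/mol. Whether the step is uphill or downhill therefore depends on the level.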